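Question: in the step `COC(=O)C[C:2](=[O:5])[Si:3](C)(C)C>>COC(=O)C[C:2][O:5][Si:3](C)(C)C`, which bonds change between the labelled atoms, and what barrier belongs to it?

Answer: In the reactant `COC(=O)C[C:2](=[O:5])[Si:3](C)(C)C`, C2 is a carbonyl carbon with three neighbours: O5 through a double bond, Si3 through a single bond, and a methylene group. That methylene group joins C2 to the carbon of a methyl ester, and the two oxygens of the ester lie outside the reacting atoms. Si3 bears three methyl groups besides C2, and O5 is bonded to C2 alone. The step drawn here, read from left to right, is a 1,2-shift of silicon from carbon to oxygen in an acylsilane. The reacting atoms are C2, O5 and Si3, and three bonds change among them. Si3-O5 forms between the silicon and the carbonyl oxygen. Si3-C2 breaks in the same step. C2-O5 drops to a single bond. The methylene group, the ester group and the three methyl groups on silicon stand unchanged on both sides of the arrow, and none of their bonds is among those that change. No hydrogen moves, and neither side has a ring as drawn. Reactant and product are isomers, with one molecule on each side of the arrow and no formal charge drawn on either. New in the product `COC(=O)C[C:2][O:5][Si:3](C)(C)C` is the silicon-oxygen link: O5 now bears C2 and Si3, and C2 is left with two bonds, one to O5 and one to the methylene group. The geometries come from B3LYP-D3(BJ)/def2-SVP; the barriers, electronic energies in the gas phase, count from the reactant at its lowest located minimum. -0.6 kcal/mol: by so much this step's barrier moves from M06-2X/def2-TZVP, 32.6 kcal/mol, to ωB97M-V/def2-TZVP, 32.0 kcal/mol. The 41 steps of its class computed alike show -0.2 kcal/mol in the median for that change, eight of ten between -0.5 kcal/mol and 0.0 kcal/mol: this step lies under the lower end of that span. A small median move, -0.2 kcal/mol: what counts on a next step of this class computed alike is the allowance, 0.3 kcal/mol around the barrier at M06-2X/def2-TZVP with the median added: it held in eight of ten or more of these steps. This step's own sum, 32.4 kcal/mol, misses its barrier at ωB97M-V/def2-TZVP by 0.4 kcal/mol: more than the allowance; taken as it is, the barrier at M06-2X/def2-TZVP misses that at ωB97M-V/def2-TZVP by 0.6 kcal/mol; this step is one of the 41 steps counted.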